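I start with what is drawn. The reactant is `[H]/[N:2]=[N+:8](/C)[N:1]([O-:3])[C:9](C)=O`. N8 carries a methyl group and the formal positive charge. It is double-bonded to N2, which holds one hydrogen. On its other side N8 is bonded to N1. N1 bears the negatively charged oxygen O3 and the acetyl carbon C9. C9 has its own methyl group and a carbonyl oxygen.

Now the product, `C[C:9](=O)[NH:2][N:8](C)[N:1]=[O:3]`. The acetyl group sits on N2. N1 keeps O3 and N8 only. So the acetyl group has moved from one end of the chain of three nitrogens to the other. I write the changes down. N2-C9 forms. C9-N1 breaks. N8-N2 drops to a single bond. N1-O3 rises to a double bond. The formal charges on N8 and O3 are gone in the product.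

What does the saddle point look like? The reacting atoms N2, N8, N1 and C9 form a ring of four atoms there. I fix that and move on.

The geometries come from B3LYP-D3(BJ)/def2-SVP: the saddle point and the minima on both sides. The other levels are single points on these geometries.

My questions are these. How high is the barrier at the geometry's own level? What do the other two levels give for it? What do they give for the reaction energy? By how much does each change of level move the barrier?

One convention comes in at this point: energies are given in electronic energy at B3LYP-D3(BJ)/def2-SVP in the gas phase, unless something else is named, and a barrier is counted from the minimum at the reactant end of the path.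

For the migration of the acetyl group the calculation gives these heights: on the geometries optimised at B3LYP-D3(BJ)/def2-SVP, the saddle point's and those of the minima on both sides, the barrier in electronic energy above the minimum at the reactant end of the path in the gas phase comes to 22.6 kcal/mol at B3LYP/def2-SVP, 21.7 kcal/mol at M06-2X/def2-TZVP and 22.2 kcal/mol at B3LYP-D3(BJ)/def2-SVP.

Next the reaction energies, taken level by level. With the plain functional the calculation gives a reaction energy of -30.7 kcal/mol in electronic energy between the minima at the two ends of the path at B3LYP/def2-SVP//B3LYP-D3(BJ)/def2-SVP in the gas phase. At the geometry's own level it gives a reaction energy of -30.8 kcal/mol in electronic energy between the minima at the two ends of the path at B3LYP-D3(BJ)/def2-SVP in the gas phase. The third level gives a reaction energy of -35.0 kcal/mol in electronic energy between the minima at the two ends of the path at M06-2X/def2-TZVP//B3LYP-D3(BJ)/def2-SVP in the gas phase.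

Now the shifts of the barrier. As for the dispersion term, at B3LYP-D3(BJ)/def2-SVP, in electronic energy, the D3(BJ) dispersion term moves the barrier, counted from the minimum at the reactant end of the path, by 0.4 kcal/mol, which counts as about the same. As for the other functional with its own basis set, going from B3LYP-D3(BJ)/def2-SVP to M06-2X/def2-TZVP//B3LYP-D3(BJ)/def2-SVP, in electronic energy in the gas phase, moves the barrier, counted from the minimum at the reactant end of the path, by 0.5 kcal/mol, which counts as about the same.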